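`FC(F)(F)[C:7]1=[C:8](c2ccccc2Cl)[CH2:4][C:2](=[O:5])[CH2:6]1`

Keep your eye on the bonds C4-C2 and C6-C2 while you read this reaction: `FC(F)(F)[C:7]1=[C:8](c2ccccc2Cl)[CH2:4][C:2](=[O:5])[CH2:6]1>>[O+:5]#[C-:2].FC(F)(F)[C:7]([C:8](c1ccccc1Cl)=[CH2:4])=[CH2:6]`. The step drawn here, read from left to right, is a cheletropic loss of carbon monoxide from a cyclic ketone to a diene.

What is the reactant? It is one molecule, built on a five-membered ring of C2, C4, C8, C7 and C6. C2 is the ketone carbon, joined by a double bond to O5. Its two ring neighbours, C4 and C6, are methylene carbons, each bearing two hydrogens. The remaining two ring atoms, C7 and C8, share the carbon-carbon double bond of the ring, and neither bears a hydrogen. C7 carries the trifluoromethyl group. C8 carries a phenyl ring with chlorine on the position next to its point of attachment. So C4 is the methylene carbon attached to the aryl-bearing C8, and C6 is the one attached to C7.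

Which bonds have to break? Two of them: C4-C2 and C6-C2, the two bonds that hold C2 in the ring. Does any bond form between atoms that were unbonded on the left? None does. The other changes are changes of order. C4-C8 rises to a double bond. C7-C6 rises to a double bond. C8-C7 drops to a single bond. C2-O5 is a double bond in the ketone and a triple bond in the carbon monoxide, drawn with a formal negative charge on C2 and a formal positive charge on O5.

What is new on the right? There are two molecules where the left has one. Beside the carbon monoxide stands an open chain of four carbons, the diene, with C4 and C6 as its methylene ends. The five-membered ring is gone, and C2 now bears only O5.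

Counted from the reactant at its lowest located minimum; in this class one molecule passes through the saddle point; all at B3LYP-D3(BJ)/def2-SVP, geometries and harmonic frequencies too, as an ideal gas at 298.15 K and 1 atm. A Gibbs free energy of activation adds to the electronic barrier the changes in zero-point energy, thermal enthalpy and, times minus the temperature, entropy. The barrier goes from 55.4 kcal/mol in electronic energy to 53.0 kcal/mol in free energy: by -2.4 kcal/mol. By itself the entropy term is -0.3 kcal/mol: on one molecule's way to the saddle point, translation and nearly all rotation stay as they were. Over 383 counted reactions of the class: a median of -3.0 kcal/mol, -3.6 kcal/mol to -2.4 kcal/mol for four in five; here it lies at the upper end of that range. For a further reaction of the class: its electronic barrier less 3.0 kcal/mol, margin 0.6 kcal/mol: enough in at least four of five counted reactions. For this reaction the median correction gives 52.4 kcal/mol, the computed barrier 53.0 kcal/mol: a gap of 0.6 kcal/mol, inside the margin.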